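`CC(=O)[C:9](=[O:8])[CH2:2][SiH:7](C)C`

Start with the bonds Si7-O8 and Si7-C2 in this reaction: `CC(=O)[C:9](=[O:8])[CH2:2][SiH:7](C)C>>CC(=O)[C:9]([O:8][SiH:7](C)C)=[CH2:2]`. As drawn, from left to right, this step is a 1,3-shift of a silyl group from carbon to oxygen. What do you have on the left? It is a diketone, a chain of four carbons with two neighbouring carbonyl groups. C9 carries the acetyl group, its carbonyl oxygen O8 and the methylene carbon C2. What sits on C2? Two hydrogens and the silicon atom Si7. And on Si7? One hydrogen and two methyl groups. Now look at the right side, a silyl enol ether that also carries an acetyl group. Si7-O8 is the new bond, and Si7-C2 is lost. Which other bonds differ as drawn? C2-C9 rises to a double bond, with C2 now a terminal methylene carbon, and C9-O8 drops to a single bond. C9 has three partners on this side: O8, C2 and the carbonyl carbon of the acetyl group. The geometries come from B3LYP-D3(BJ)/def2-SVP and stay the same at both levels; by reaction energy is meant the difference between the reactant and the product, each at its lowest located minimum; all energies are electronic energies in the gas phase. The reaction energy of this step is -12.1 kcal/mol at B3LYP/def2-SVP, -11.8 kcal/mol at B3LYP-D3(BJ)/def2-SVP; the shift is +0.3 kcal/mol. In this class, with 203 steps counted, shifts run from +0.2 kcal/mol to +2.8 kcal/mol in eight cases of ten, with a median of +1.4 kcal/mol; among those counted, this step lies inside that span. For a further step in this class, the estimate of the reaction energy at B3LYP-D3(BJ)/def2-SVP is the value at B3LYP/def2-SVP plus 1.4 kcal/mol, allowing 1.4 kcal/mol, that span's farthest reach from its median; the margin is on the shift between the two levels alone, not on how accurate either level is. Worked on this step, -12.1 kcal/mol plus 1.4 kcal/mol makes -10.7 kcal/mol; the value computed at B3LYP-D3(BJ)/def2-SVP is -11.8 kcal/mol; the difference, 1.1 kcal/mol, is inside the margin.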